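Question: for the ring-forming addition `C=CC[N+:6](=[CH2:3])[O-:1].C[C:4]#[C:9]Br>>C=CC[N:6]1[CH2:3][C:9](Br)=[C:4](C)[O:1]1`, how does the computed barrier depend on the level of theory when the geometries are kept as they were optimised?

Start with the structures as drawn. In `C=CC[N+:6](=[CH2:3])[O-:1]` the nitrogen N6 carries a formal positive charge and an allyl group; it is double-bonded to the methylene carbon C3 and single-bonded to the oxygen O1, which carries the formal negative charge. In `C[C:4]#[C:9]Br` the triple bond C9-C4 has a bromine atom on C9 and a methyl group on C4. The product `C=CC[N:6]1[CH2:3][C:9](Br)=[C:4](C)[O:1]1` is a ring of five atoms as drawn, in which O1 is joined to the methyl-bearing C4 and C3 to the bromine-bearing C9. Two new bonds are needed: C3-C9 forms and O1-C4 forms. Along with them, C3-N6 drops to a single bond, and the triple bond of the alkyne ends as the double bond of the product ring. At the saddle point the reacting atoms form a ring of five atoms. The allyl group's own double bond stands unchanged on both sides.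

The saddle point and the minima on both sides were optimised at B3LYP-D3(BJ)/def2-SVP in the gas phase; every other level is a single point on those geometries. As to convention, unless something else is named, an energy here is an electronic energy at B3LYP-D3(BJ)/def2-SVP in the gas phase, and a barrier is counted from the separated molecules.

What does leaving the geometry's own level do to the barrier, and by how much? The levels are taken by name, beginning with the one closest in name to the geometry's own. For that one, in electronic energy in the gas phase, the change from B3LYP-D3(BJ)/def2-SVP to B3LYP/def2-SVP//B3LYP-D3(BJ)/def2-SVP raises the barrier, counted from the separated molecules, by 8.3 kcal/mol. Next come the two levels that share another name and differ in basis set. With the first of these, in electronic energy in the gas phase, the change from B3LYP-D3(BJ)/def2-SVP to M06-2X/6-31G(d)//B3LYP-D3(BJ)/def2-SVP raises the barrier, counted from the separated molecules, by 1.9 kcal/mol. With the second, in electronic energy in the gas phase, the change from B3LYP-D3(BJ)/def2-SVP to M06-2X/def2-TZVP//B3LYP-D3(BJ)/def2-SVP raises the barrier, counted from the separated molecules, by 6.4 kcal/mol. For the remaining level, in electronic energy in the gas phase, the change from B3LYP-D3(BJ)/def2-SVP to PBE0-D3(BJ)/def2-SVP//B3LYP-D3(BJ)/def2-SVP moves the barrier, counted from the separated molecules, by 0.5 kcal/mol, which counts as about the same.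

How high, then, is the barrier itself in each case? The starting value is a barrier in electronic energy above the separated molecules at B3LYP-D3(BJ)/def2-SVP in the gas phase that comes to 7.0 kcal/mol. The single points then give, in the order used above, a barrier in electronic energy above the separated molecules at B3LYP/def2-SVP//B3LYP-D3(BJ)/def2-SVP in the gas phase that comes to 15.3 kcal/mol. After it stands a barrier in electronic energy above the separated molecules at M06-2X/6-31G(d)//B3LYP-D3(BJ)/def2-SVP in the gas phase that comes to 8.9 kcal/mol. The same name with the other basis set has a barrier in electronic energy above the separated molecules at M06-2X/def2-TZVP//B3LYP-D3(BJ)/def2-SVP in the gas phase that comes to 13.4 kcal/mol. The list of barriers closes with a barrier in electronic energy above the separated molecules at PBE0-D3(BJ)/def2-SVP//B3LYP-D3(BJ)/def2-SVP in the gas phase that comes to 6.4 kcal/mol.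

What of the energy of the reaction as a whole? The geometry's own level yields a -56.1 kcal/mol reaction energy in electronic energy between the separate, relaxed molecules of the two sides at B3LYP-D3(BJ)/def2-SVP in the gas phase. In the same order of levels comes a -48.0 kcal/mol reaction energy in electronic energy between the separate, relaxed molecules of the two sides at B3LYP/def2-SVP//B3LYP-D3(BJ)/def2-SVP in the gas phase. Then there is a -63.0 kcal/mol reaction energy in electronic energy between the separate, relaxed molecules of the two sides at M06-2X/6-31G(d)//B3LYP-D3(BJ)/def2-SVP in the gas phase. Its partner in name has a -54.1 kcal/mol reaction energy in electronic energy between the separate, relaxed molecules of the two sides at M06-2X/def2-TZVP//B3LYP-D3(BJ)/def2-SVP in the gas phase. The final entry is a -63.0 kcal/mol reaction energy in electronic energy between the separate, relaxed molecules of the two sides at PBE0-D3(BJ)/def2-SVP//B3LYP-D3(BJ)/def2-SVP in the gas phase.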